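What do the drawn structures settle before any energy is known? The reactant `O=C(C(F)(F)F)/[CH:2]=[CH:9]/[CH2:5][O:3][CH:6]=[CH2:8]` carries a trifluoroacetyl group on C2, which is doubly bonded to C9. The methylene C5 links C9 to the ether oxygen O3, and O3 bears the vinyl unit made of C6 and C8. In the product `O=C(C(F)(F)F)[C@H:2]([CH2:8][CH:6]=[O:3])[CH:9]=[CH2:5]` the ketone still sits on C2. C8-C2 forms and O3-C5 breaks. C6-O3 rises to a double bond, giving an aldehyde, and C5-C9 rises to a double bond at the chain end. C8-C6 drops to a single bond, and C9-C2 drops to a single bond. At the transition state the reacting atoms form a ring of six atoms, in the boat shape, with the ketone's carbonyl group s-cis to the reacting C9-C2 double bond.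

How high would one place this saddle point from the structures alone? The forecaster reasoned that the ketone on C2 makes the alkene electron-poor and should ease attack by C8. It expected the boat shape to cost extra energy over a chair. For the reaction energy, the forecaster argued that the new carbonyl group should pull the step down, and that the loss of the enone conjugation should take back part of the gain.

Which convention must be fixed before a number means anything? Here it is: what follows is electronic energy at ωB97M-V/def2-TZVP on geometries from B3LYP-D3(BJ)/def2-SVP in the gas phase wherever nothing else is named, with each barrier counted from the reactant at its lowest located minimum. On that footing the saddle point stands at a barrier of 40.2 kcal/mol in electronic energy above the reactant at its lowest located minimum at ωB97M-V/def2-TZVP//B3LYP-D3(BJ)/def2-SVP in the gas phase. The blind forecast of 31.0 kcal/mol for the barrier in electronic energy above the reactant at its lowest located minimum at ωB97M-V/def2-TZVP//B3LYP-D3(BJ)/def2-SVP in the gas phase came out 9.2 kcal/mol too low. Between the two sides lies a -14.5 kcal/mol reaction energy in electronic energy between the separate, relaxed molecules of the two sides at ωB97M-V/def2-TZVP//B3LYP-D3(BJ)/def2-SVP in the gas phase. As to that quantity, the blind forecast of -15.0 kcal/mol for the reaction energy in electronic energy between the separate, relaxed molecules of the two sides at ωB97M-V/def2-TZVP//B3LYP-D3(BJ)/def2-SVP in the gas phase came out 0.5 kcal/mol too low, which counts as a hit.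

From where is the climb counted? Another starting point yields a barrier of 38.3 kcal/mol in electronic energy above the minimum at the reactant end of the path at ωB97M-V/def2-TZVP//B3LYP-D3(BJ)/def2-SVP in the gas phase.

What does the kind of energy do to the number? In the first move, going from electronic energy to electronic energy with zero-point energy at B3LYP-D3(BJ)/def2-SVP in the gas phase lowers the barrier, counted from the reactant at its lowest located minimum, by 1.6 kcal/mol. Next, going from electronic energy to enthalpy at B3LYP-D3(BJ)/def2-SVP in the gas phase lowers the barrier, counted from the reactant at its lowest located minimum, by 1.9 kcal/mol. With entropy included the calculation has a barrier of 39.6 kcal/mol in free energy (harmonic, 1 atm) above the reactant at its lowest located minimum at ωB97M-V/def2-TZVP//B3LYP-D3(BJ)/def2-SVP in the gas phase. Soft vibrations are a known worry in the harmonic picture. The treatment after Grimme places the entropy of each vibration between that of a harmonic oscillator and that of a free rotor, closer to the rotor the softer the vibration, while zero-point energy and enthalpy stay harmonic. That treatment leaves a barrier of 39.2 kcal/mol in free energy (low modes after Grimme, 1 atm) above the reactant at its lowest located minimum at ωB97M-V/def2-TZVP//B3LYP-D3(BJ)/def2-SVP in the gas phase. And the standard state? The other one brings a barrier of 39.2 kcal/mol in free energy (low modes after Grimme, 1 M) above the reactant at its lowest located minimum at ωB97M-V/def2-TZVP//B3LYP-D3(BJ)/def2-SVP in the gas phase.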